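At the reactant end of the path no bond has started to change, and the two molecules stand as drawn: `c1ccc(C/[CH:1]=[S+:9]/[O-:8])cc1.CC(=O)[C:5]#[CH:7]>>CC(=O)[C:5]1=[CH:7][C@@H:1](Cc2ccccc2)[S:9][O:8]1`. The step drawn here, read from left to right, is a 1,3-dipolar cycloaddition of a sulfine (a thiocarbonyl oxide) to an alkyne.

What does the sulfine bring to the step? In `c1ccc(C/[CH:1]=[S+:9]/[O-:8])cc1` a chain of three atoms runs C1, S9, O8. C1 is double-bonded to S9, and S9 is single-bonded to O8. S9 carries a formal positive charge and O8 a formal negative charge. The two outer atoms of this chain, C1 and O8, are the ones that take up new bonds.

What sits on these atoms? C1 bears one hydrogen and a benzyl group, a methylene carbon that carries a phenyl ring. S9 and O8 bear no further group.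

What does the alkyne bring? In `CC(=O)[C:5]#[CH:7]` C5 and C7 are joined by a triple bond. C7 is the terminal carbon and bears one hydrogen. C5 bears an acetyl group, with the carbonyl carbon of that group bonded directly to C5. The methyl group and the carbonyl oxygen of the acetyl group stand outside the bonds that change.

Which bonds form? Two do. C1-C7 joins the carbon of the sulfine to the terminal carbon of the alkyne, and O8-C5 joins the oxygen of the sulfine to the alkyne carbon that bears the acetyl group.

Which bonds break? None comes apart. S9 stays joined to C1 and to O8, and C5 stays joined to C7. C1-S9 drops to a single bond. C7-C5 drops to a double bond. O8-S9 is drawn single on both sides of the arrow.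

What does the product look like? In `CC(=O)[C:5]1=[CH:7][C@@H:1](Cc2ccccc2)[S:9][O:8]1` the atoms C5, C7, C1, S9 and O8 are linked in that order into one ring, and the new bond O8-C5 closes it. The formal charges on S9 and O8 are gone. C5 bears the acetyl group, O8 and the double bond to C7. C7 bears its hydrogen and C1. C1 bears its hydrogen, the benzyl group, C7 and S9, and it is a stereocentre as drawn.

What shape do the reacting atoms take on the way? At the saddle point C1, C7, C5, O8 and S9 form a ring of five atoms.

Counted from the complex of the two partners, the energies are electronic, at B3LYP-D3(BJ)/def2-SVP in the gas phase; how far a bond has come is measured by the share made of its change in Wiberg bond order from end to end of the path. 17.8 kcal/mol is the barrier, -58.4 kcal/mol the reaction energy. The saddle point has C1-C7 at 2.09 Å (bond order 0.42) and O8-C5 at 2.35 Å (bond order 0.21).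

At the saddle point the two forming bonds have come 30% of their way on the mean; its class, 405 steps computed alike, has a median of 30%, with eight of ten from 28% to 31%: this step lies at that median. Cut in two at their median reaction energy, -57.5 kcal/mol, these steps stand so: the more downhill half has its saddle points at a median of 29%, the other half at 30%: within a point of each other: in this class the two halves do not part; this step is of the more downhill half. Three classes, computed alike and ordered by their median reaction energies, each with that median and, behind it, the median of how far the bonds have come at its saddle points: this step's class, 405 steps: -57.5 kcal/mol, 30%; a 1,3-dipolar cycloaddition of a nitrone to an alkene, 415 steps: -20.9 kcal/mol, 39%; a retro-Diels-Alder loss of an alkyne from a 7-oxanorbornadiene to a furan, 90 steps: +11.2 kcal/mol, 60%. In this step's class the bonds have come within 2 points of the class's median in eight of ten or more of the steps: so much to allow for on a next step of the class. The def2-SVP basis is too small for the bonds of oxidised sulfur. With the geometries unchanged, a better level, ωB97M-V/def2-TZVP, gives this step a barrier of 24.9 kcal/mol and a reaction energy of -48.9 kcal/mol. At ωB97M-V/def2-TZVP the median reaction energy for this step's class would be about -50 kcal/mol in place of -57.5 kcal/mol.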